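The question is how far along its path the saddle point of this step lies, how that goes with the reaction energy, and where the step stands among its like.

As drawn, the step is `Clc1ccc([C:8]#[N+:3][S-:6])cc1.C[C:1]#[C:2]Br>>C[c:1]1[c:8](-c2ccc(Cl)cc2)[n:3][s:6][c:2]1Br`. The answer starts with the groups at the reacting atoms. In `[S-:6][N+:3]#[C:8]c1ccc(Cl)cc1`, C8 carries a phenyl ring with a chlorine atom para to C8, and a triple bond joins C8 to N3. N3 bears a formal positive charge and has S6 as its only other neighbour. S6 is the terminal atom of this chain and bears a formal negative charge. In `C[C:1]#[C:2]Br`, C1 and C2 are the two ends of a triple bond. C1 carries a methyl group and C2 carries a bromine atom. Each of the three carbons C8, C1 and C2 thus has one group of its own: chlorophenyl, methyl and bromine. N3 and S6 carry no group, and no hydrogen stands on any of the five reacting atoms.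

As drawn, from left to right, this step is a 1,3-dipolar cycloaddition of a nitrile sulfide to an alkyne.

The account of the step runs over these atoms. The chain of C8, N3 and S6 adds across C1 and C2, and two bonds form: C8-C1 and S6-C2. The carbon with the methyl group ends up bonded to the carbon with the chlorophenyl group, and the carbon with the bromine atom ends up bonded to sulfur. No bond breaks as drawn. C8-N3 and C1-C2 are triple bonds on the left of the arrow and ring bonds on the right of it. The bond between nitrogen and sulfur stays in place, and the two reactants give one molecule with nothing split off.

The product `C[c:1]1[c:8](-c2ccc(Cl)cc2)[n:3][s:6][c:2]1Br` has a five-membered ring of one sulfur, one nitrogen and three carbon atoms. Going round it, the atoms are C1, C8, N3, S6 and C2, and C2 closes back onto C1. The methyl group stays on C1, the chlorophenyl group on C8 and the bromine atom on C2.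

Counted from the complex of the two partners, the energies are electronic, at B3LYP-D3(BJ)/def2-SVP in the gas phase; how far a bond has come is measured by the share made of its change in Wiberg bond order from end to end of the path. This step's barrier is 18.5 kcal/mol and its reaction energy -72.6 kcal/mol. At the saddle point C8-C1 measures 2.42 Å (bond order 0.19) and S6-C2 measures 2.63 Å (bond order 0.24). There the two forming bonds have come 18% of their way on the mean; in its class, 205 steps computed alike, the median is 18% and eight of ten lie between 16% and 20%: this step lies inside that span. Of these steps the half with a reaction energy of -75.4 kcal/mol or under has its saddle points at a median of 17%, the other half at 19%: in this class the bonds have come less far at the saddle points of the more downhill steps; this step is of the less downhill half. Three classes, computed alike and ordered by their median reaction energies, each with that median and, behind it, the median of how far the bonds have come at its saddle points: this step's own class, 205 steps: -75.4 kcal/mol, 18%; 614 steps of the kind a hetero-Diels-Alder reaction of a diene with a heterodienophile: -15.4 kcal/mol, 43%; 143 steps of the kind a [2+2] cycloreversion of a beta-lactone to a ketene and a carbonyl compound: +25.4 kcal/mol, 62%. On the same geometries the more reliable ωB97M-V/def2-TZVP gives this step a reaction energy of -82.3 kcal/mol. At ωB97M-V/def2-TZVP the median reaction energy for this step's class would be about -83 kcal/mol in place of -75.4 kcal/mol.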